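`CC(C)(C)[C:9]#[N+:1][N-:4]C.Cl[C:8]#[CH:3]>>CC(C)(C)[c:9]1[n:1][n:4](C)[c:8](Cl)[cH:3]1`

`CC[C:9]#[N+:1][N-:4]C.Cl[C:8]#[CH:3]>>CC[c:9]1[n:1][n:4](C)[c:8](Cl)[cH:3]1`

One class holds both reactions shown: taken from left to right as drawn, either one is a 1,3-dipolar cycloaddition of a nitrile imine to an alkyne.

One group separates the two drawings: the tert-butyl member carries a tert-butyl group on C9 where the ethyl member carries an ethyl group. On the left-hand side of each reaction stand two molecules. One is the nitrile imine, a chain of C9, N1 and N4 with a triple bond C9-N1, a formal plus charge on N1, a formal minus charge on N4 and a methyl group on N4. The other is chloroacetylene, with chlorine on C8, hydrogen on C3 and a triple bond C3-C8. On the right-hand side stands one neutral molecule, a pyrazole: a ring of five atoms, C9, N1, N4, C8 and C3 in that order. Two bonds are new in both members, C9-C3 and N4-C8, and they close the ring. Neither reaction as drawn breaks a bond outright. C9-N1 and C3-C8 are triple bonds on the left and ring bonds on the right. The formal charges on N1 and N4 are gone. In both members the changed group sits directly on C9, an atom that takes a new bond: on the left at the carbon end of the chain, on the right on the ring carbon between N1 and C3.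

Lower means more negative or less positive, and a lower member is named only where the two differ by more than 1.0 kcal/mol; for both members the reaction energy is taken between the separate, relaxed molecules of the two sides, right-hand side less left-hand side; the same structures, optimised at B3LYP-D3(BJ)/def2-SVP, are used for both kinds of energy, and the harmonic frequencies come from that level; only the kind of energy changes; level and medium stay B3LYP-D3(BJ)/def2-SVP and the gas phase; in the free energies the temperature is 298.15 K and each molecule is an ideal gas at 1 atm; both reactions join two molecules into one; the entropy lost with the free motion of two molecules enters only the free energy, with a plus sign. In electronic energy the reaction energy of the tert-butyl member is -117.3 kcal/mol and that of the ethyl member -117.1 kcal/mol; with a difference of 0.2 kcal/mol no lower member is named. The reaction energies in free energy are -99.7 kcal/mol (the tert-butyl member) and -100.9 kcal/mol (the ethyl member): a difference of 1.2 kcal/mol, and the ethyl member lies lower. The ethyl member's reaction energy less the tert-butyl member's equals the energy of an exchange on paper, in which the ethyl member's reaction runs forwards and the tert-butyl member's backwards. The shifts from electronic energy to free energy are +17.6 kcal/mol (the tert-butyl member) and +16.2 kcal/mol (the ethyl member); the difference was +0.2 kcal/mol and becomes -1.2 kcal/mol: a change of 1.4 kcal/mol. From 136 reactions of this class 114 pairs were formed and counted: by size, reaction energies shift by 19.5 kcal/mol in the median and differences change by 0.4 kcal/mol; eight in ten differences change by no more than 1.0 kcal/mol; ranking is possible in electronic energy for 87 pairs: in free energy the ranking comes out the same in 83, opposite in 1, too close to call in 3; the pairs counted for the class include this pair. On a further pair from this class, no correction is applied: the difference in electronic energy is taken over in free energy, and eight times out of ten that misses by 1.0 kcal/mol or less; the lower member stays the lower in 83 of 87 pairs that can be ranked; a difference changes by 0.4 kcal/mol in the median, a reaction energy on its own shifts by 19.5 kcal/mol: at least twice as much; the 1.0 kcal/mol reflects how the differences scatter, not how accurate the harmonic treatment is. For this pair the rule is off by 1.4 kcal/mol, a miss outside the 1.0 kcal/mol that covers eight pairs in ten; no ranking can be given in electronic energy; in free energy the ethyl member is the lower.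

How often such an estimate holds was counted on some computed cases of the class; for further cases it may hold less often.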